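Question: how high is the barrier, how long are the two forming bonds at the saddle point, and where on the path does that saddle point lie, when `[CH:1]#[N+:6][CH2-:2]` adds to `O=[N+]([O-])/[CH:4]=[CH:3]/C1CC1` to give `O=[N+]([O-])[C@@H]1C=NC[C@H]1C1CC1`?

The forecaster could see the drawn structures of both reactants and of the product, the list of bonds that change, and the method that was going to be used. It could see no energy, no length, no bond order and no charge from the calculation. To fix the names, partner A is `[CH:1]#[N+:6][CH2-:2]`, which bears C1, C2 and N6, and partner B is `O=[N+]([O-])/[CH:4]=[CH:3]/C1CC1`, which bears C3 and C4. As drawn, partner A carries a formal negative charge on the methylene carbon C2 and a formal positive charge on N6. In partner B the nitro group stands on C4 and the cyclopropyl group stands on C3. C1-C4 forms and C2-C3 forms, and the product has a five-membered ring that holds one nitrogen atom.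

The forecaster reasoned that the negative charge of partner A would rest largely on C2, and, probably mistakenly, that C2 would be its nucleophilic end, which in a nitrile ylide is usually the nitrile carbon, here C1. It reasoned that the nitro group would pull electron density out of the double bond of partner B, and that C3 would be the electrophilic carbon. From this the forecaster expected C2-C3 to be the tighter of the two contacts at the saddle point, with C1-C4 expected to be still long there. The forecaster thought that the cyclopropyl group on C3 would temper that difference somewhat, and that the ordering of the two lengths would not change. It argued that the nitro group would stabilise negative charge gathering on C4 as C2-C3 closes. The forecaster judged the electronic match of the two partners to be strong, and it assumed that they would attract each other already in the encounter complex. The barrier from that complex should then be small, and the saddle point should be reached well before the ring has tightened.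

Now the optimised saddle point, beginning with its geometry. On the side of the nitro-bearing carbon it has C1-C4 measuring 2.46 Å at the transition state. The forecast of 2.75 Å for C1-C4 is 0.29 Å longer than the calculated value. On the side of the cyclopropyl-bearing carbon the computed structure shows C2-C3 measuring 2.36 Å. For this second contact, the forecast of 2.15 Å for C2-C3 is 0.21 Å shorter than the calculated value. For scale, the ring once closed has C1-C4 measuring 1.52 Å at the product end of the path and C2-C3 measuring 1.55 Å.

The next question is how far the bonding has come at that geometry. A word on definitions: charges are IAO charges and bond orders are Wiberg bond orders in the IAO basis, at B3LYP-D3(BJ)/def2-SVP. By these bond orders, C1-C4 stands at 20% of its change in bond order at the transition state, and C2-C3 stands at 28% of its change in bond order. The alkene bond of partner B keeps a C4-C3 bond order of 1.55. As an average, the two forming bonds have made 24% of their change in bond order on average. Regarding the place of the saddle point on the path, the blind forecast that the transition state would be early holds: the saddle point is early.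

What remains is the energy. The convention comes before the value: energies are given in electronic energy with zero-point energy at ωB97M-V/def2-TZVP//B3LYP-D3(BJ)/def2-SVP in the gas phase, unless something else is named, and a barrier is counted from the complex of the two partners. The change across the whole step amounts to a reaction energy of -63.3 kcal/mol in electronic energy with zero-point energy between the minima at the two ends of the path at ωB97M-V/def2-TZVP//B3LYP-D3(BJ)/def2-SVP in the gas phase. For the climb to the saddle point the calculation gives a barrier in electronic energy with zero-point energy above the complex of the two partners at ωB97M-V/def2-TZVP//B3LYP-D3(BJ)/def2-SVP in the gas phase that comes to 9.0 kcal/mol. The blind forecast of 7.0 kcal/mol for the barrier in electronic energy with zero-point energy above the complex of the two partners at ωB97M-V/def2-TZVP//B3LYP-D3(BJ)/def2-SVP in the gas phase lies 2.0 kcal/mol under the calculated value and counts as a hit.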